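Look at the groups along the chain in the reaction as drawn: `Oc1ccc([C:9](=[CH:3]/[CH:6]=[CH2:10])/[CH:1]=[CH:7]\[CH3:5])cc1>>Oc1ccc([C:9](/[CH:3]=[CH:6]\[CH3:10])=[CH:1]/[CH:7]=[CH2:5])cc1`. At one end of an open chain of seven carbons sits a methyl group, C5, bonded to C7; at the other end sits a methylene group, C10, bonded to C6. On C9, the middle atom of the chain, sits an aryl group: a benzene ring with a hydroxy group para to the chain. The step drawn here, read from left to right, is a [1,7]-sigmatropic hydrogen shift.

What is the reactant? It is a triene with an aryl group on it. Its double bonds are C6-C10, C9-C3 and C7-C1, and the single bonds C3-C6 and C1-C9 stand between them. The methyl carbon C5 hangs on the end of that run by the single bond C5-C7. Which hydrogen is on the move? H5, one of the three hydrogens on C5. H5-C5 breaks and H5-C10 forms, and the hydrogen passes from one end of the chain to the other. Along the chain, C6-C10 drops to a single bond, C9-C3 drops to a single bond and C7-C1 drops to a single bond. In the same step, C3-C6 rises to a double bond, C1-C9 rises to a double bond and C5-C7 rises to a double bond. The benzene ring and the hydroxy group stand outside these changes.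

And what is new in the product? C10 now bears three hydrogens as the new methyl group, and C5 bears two as the new methylene end. C9 keeps the aryl group, and its double bond now runs to C1. Read without labels, both sides are one and the same molecule: `C=C/C=C(\C=C/C)c1ccc(O)cc1`.

Geometries from B3LYP-D3(BJ)/def2-SVP; on them electronic energies in the gas phase, barriers from the reactant at its lowest located minimum. +1.6 kcal/mol: by so much this step's barrier moves from M06-2X/def2-TZVP, 25.5 kcal/mol, to ωB97M-V/def2-TZVP, 27.1 kcal/mol. Eight of ten of the 151 steps of its class computed alike show a move between +1.0 kcal/mol and +1.9 kcal/mol, with a median of +1.4 kcal/mol: this step lies inside that span. What to allow for on a next step of this class computed alike: 0.5 kcal/mol around the barrier at M06-2X/def2-TZVP with the class's median added, as in eight of ten or more of these steps. Tried on this step: 26.9 kcal/mol expected, 27.1 kcal/mol found at ωB97M-V/def2-TZVP: off by 0.2 kcal/mol, inside the allowance.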